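What changes in this molecule, and how should I read the barrier of the step?

Let us go slowly and begin with the groups that sit on or next to the reacting atoms in `C[C:1]1=[C:7](c2ccccc2F)[CH2:5][CH:8]=[CH:10][CH2:11]1>>C[c:1]1[c:7](-c2ccccc2F)[cH:5][cH:8][cH:10][cH:11]1.[H][H]`. As drawn, from left to right, this step is a loss of dihydrogen from a cyclohexa-1,4-diene to an arene. The reactant is a six-membered carbon ring, and the two hydrogens that react are H5 on C5 and H11 on C11. Each of these ring carbons is a methylene carbon, so each also bears a second hydrogen, and that one stays in place. C5 is joined to C7 and C8; C11 is joined to C1 and C10. Two ring carbons separate C5 from C11 along either path round the ring.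

C7 carries a fluorophenyl group, with its fluorine on the ortho carbon of that ring. C1 carries a methyl group. These two substituted carbons are linked by one of the drawn double bonds, C7-C1. The other double bond, C10-C8, joins two carbons that bear one hydrogen each and no substituent.

Now the bonds of the step. H5-C5 breaks and C11-H11 breaks, and one new bond forms, H5-H11, between the two hydrogens released from the ring. Four ring bonds drawn as single bonds, C5-C7, C5-C8, C1-C11 and C11-C10, gain double-bond character. The two drawn double bonds, C7-C1 and C10-C8, give up double-bond character.

What is new in the product `C[c:1]1[cH:11][cH:10][cH:8][cH:5][c:7]1-c1ccccc1F` is a benzene ring in place of the diene ring, with C5 and C11 now bearing one hydrogen each. Beside it stands a molecule of dihydrogen, `[H][H]`.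

In this class one molecule passes through the saddle point; level, geometries and harmonic frequencies: B3LYP-D3(BJ)/def2-SVP; an ideal gas, 298.15 K, 1 atm; barriers count from the reactant at its lowest located minimum. A Gibbs free energy of activation adds to the electronic barrier the changes in zero-point energy, thermal enthalpy and, times minus the temperature, entropy. In electronic energy 45.7 kcal/mol, in free energy 42.0 kcal/mol: this reaction's correction comes to -3.7 kcal/mol. Over 74 counted reactions of the class: a median of -4.0 kcal/mol, -4.3 kcal/mol to -3.5 kcal/mol for four in five; here it lies inside that range. For a further reaction of the class: its electronic barrier less 4.0 kcal/mol, margin 0.5 kcal/mol: enough in at least four of five counted reactions. 45.7 kcal/mol less 4.0 kcal/mol leaves 41.7 kcal/mol; computed: 42.0 kcal/mol; the gap, 0.3 kcal/mol, lies inside the margin.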